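For the cage `C[C@]12CC[C@H](N=N1)N=N2` and its relative `C[Si](C)(C)O[C@H]1C[C@H]2N=N[C@]1(C)N=N2`, what does the added trimethylsiloxy group do to the barrier for loss of dinitrogen?

Start from the labelled drawing of the hydrogen member, `C[C@@:9]12CC[C@@H:7]([N:8]=[N:1]1)[N:3]=[N:4]2>>C[C:9]1=[N:1][N:8]=[CH:7]CC1.[N:3]#[N:4]`. C9 carries a methyl group and C7 a hydrogen. N1 and N8 form one azo bridge, N3 and N4 the other, and a two-carbon bridge joins C9 to C7. C9-N4 and N3-C7 are the two bonds that break. C9-N1 and C7-N8 each rise to a double bond, N8-N1 drops to a single bond, and N3 and N4 leave as dinitrogen. The product ring `CC1=NN=CCC1` has six atoms. The trimethylsiloxy member, `C[Si](C)(C)O[C@H]1C[C@@H:7]2[N:8]=[N:1][C@@:9]1(C)[N:4]=[N:3]2`, differs in one group. That group stands on the bridge carbon bonded to C9, next to a reacting atom.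

The forecaster reasoned that the bridge would pin the siloxy group against the methyl group on C9. Opening the ring should relieve that contact, which should lower the transition state more for the substituted member. The forecaster mistakenly argued that the oxygen lone pairs would donate through the intervening carbon into the pi system developing at C9, but that carbon is saturated and allows no such conjugation. The forecaster judged that neither effect would be large for a group on no reacting atom. The forecaster concluded that the trimethylsiloxy member would have the lower barrier, and it guessed a value for the gap.

What follows is electronic energy at ωB97M-V/def2-TZVP on geometries from B3LYP-D3(BJ)/def2-SVP in the gas phase wherever nothing else is named, with each barrier counted from the reactant at its lowest located minimum. On the order of the two members, the blind forecast that the trimethylsiloxy member would have the lower barrier holds: the barrier in electronic energy above the reactant at its lowest located minimum at ωB97M-V/def2-TZVP//B3LYP-D3(BJ)/def2-SVP in the gas phase for the hydrogen member, 12.9 kcal/mol, is higher than that for the trimethylsiloxy member, 11.8 kcal/mol. The blind forecast of 1.5 kcal/mol for the gap by which the trimethylsiloxy member would lie below the other, both barriers taken in electronic energy above the reactant at its lowest located minimum at ωB97M-V/def2-TZVP//B3LYP-D3(BJ)/def2-SVP in the gas phase, came out 0.4 kcal/mol too large, which counts as a hit. For the change itself, the barrier in electronic energy above the reactant at its lowest located minimum at ωB97M-V/def2-TZVP//B3LYP-D3(BJ)/def2-SVP in the gas phase of the trimethylsiloxy member lies 1.1 kcal/mol below that of the hydrogen member.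

The group stands beside C9. The bond to ask about is C9-N4, then N3-C7 on the other side of the cage. Charges are IAO charges and bond orders are Wiberg bond orders in the IAO basis, at B3LYP-D3(BJ)/def2-SVP. At the transition state of the hydrogen member, C9-N4 and N3-C7 are about equally far along, and at the transition state of the trimethylsiloxy member, C9-N4 and N3-C7 are about equally far along. Along the path, the transition state is central in both members. Set side by side, the two members are about the same in the mean share of their change in bond order that the two breaking bonds have made, the charge on C9, the charge on N4, the charge on N3, the charge on C7 and the synchronicity, all at the transition state.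

At the end of the step, with the ring and dinitrogen apart, the reaction energy in electronic energy between the separate, relaxed molecules of the two sides at ωB97M-V/def2-TZVP//B3LYP-D3(BJ)/def2-SVP in the gas phase for the hydrogen member, -35.4 kcal/mol, and that for the trimethylsiloxy member, -35.7 kcal/mol, are about the same. Last comes the pair of barriers on the method of the geometries, where the barrier in electronic energy above the reactant at its lowest located minimum at B3LYP-D3(BJ)/def2-SVP in the gas phase for the hydrogen member, 9.8 kcal/mol, and that for the trimethylsiloxy member, 8.9 kcal/mol, are about the same.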